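Notes to self on the acetonitrile insertion step. Start with what the drawings show. The first partner is `[H]/[N:7]=[NH+:9]/[C-:5](C)C`: C5 carries two methyl groups and a formal negative charge, its neighbour N9 carries one hydrogen and a formal positive charge, and N9 is drawn with a double bond to N7, the terminal nitrogen, which holds one hydrogen. The second partner is `N#[C:1][CH3:4]`: C1 is the nitrile carbon, with the triple bond to nitrogen on one side and the methyl carbon C4 on the other. The product is `C[C:5](C)([NH:9][NH:7][C:1]#N)[CH3:4]`. There C5 has a third methyl group, namely C4, and the cyano group now hangs on N7.

Reading the two sides against each other, the bookkeeping is as follows. C5-C4 forms. N7-C1 forms. C4-C1 breaks. The methyl group leaves the nitrile carbon and ends up on C5, while the cyano group is taken over by N7. The triple bond to nitrogen is drawn the same on both sides.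

Questions to carry along the path. Do the three bonds change in one go or one after the other? Where on the path does the transition state lie? How high is the barrier?

Two conventions to fix. On words: by bond order is meant the Wiberg bond order in the IAO basis, by charge the IAO charge. On energies: unless something else is named, an energy here is an electronic energy at B3LYP-D3(BJ)/def2-SVP in the gas phase, and a barrier is counted from the complex of the two partners.

Now walk from the reactant end. The thing to look at is the pair of contacts N7-C1 and C5-C4, and next to them the bond from C1 to its methyl group. In the calculation, 25% into the stretch of the path in which the bonds change, the electronic energy at B3LYP-D3(BJ)/def2-SVP in the gas phase stands at 37.4 kcal/mol above the complex of the two partners; C5-C4 is 2.85 Å long (bond order 0.03), N7-C1 is 1.75 Å long (0.53), C4-C1 is 1.52 Å long (0.99).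

What to watch next is the methyl carbon C4, which sits between its old partner C1 and its new partner C5. The place to check this is the top of the energy profile. For its location, the transition state lies at 64% of the stretch of the path in which the bonds change. At that place, 64% into the stretch of the path in which the bonds change, the electronic energy at B3LYP-D3(BJ)/def2-SVP in the gas phase stands at 62.6 kcal/mol above the complex of the two partners; C5-C4 is 2.42 Å long (bond order 0.31), N7-C1 is 1.46 Å long (0.94), C4-C1 is 2.01 Å long (0.50).

How do the bonds stand against each other up there? For the two new bonds, at the transition state, N7-C1 is further along than C5-C4. For the old bond of the methyl group against its new one, C4-C1 is further along than C5-C4 at the transition state.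

Now the sequence over the whole path. For the cyano transfer against the methyl arrival, along the path N7-C1 changes before C5-C4. For the bond on C1 that has to go, along the path C4-C1 lags behind N7-C1. On whether anything sits in between, the path runs in one stage.

That leaves the height. The path's own top corresponds to a barrier in electronic energy above the complex of the two partners at B3LYP-D3(BJ)/def2-SVP in the gas phase that comes to 62.6 kcal/mol. A single-point energy on the same geometries yields a barrier in electronic energy above the complex of the two partners at ωB97M-V/def2-TZVP//B3LYP-D3(BJ)/def2-SVP in the gas phase that comes to 67.4 kcal/mol.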